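What could be known before any calculation? The forecaster could read the structures and the bonds that change; it had no number of the calculation. The reaction as drawn is `FC(F)(F)[C:9]([CH:5]=[C:2]=[O:6])=[O:3].C1CC1[CH:8]=[O:1]>>FC(F)(F)[C:9]1=[CH:5][C:2](=[O:6])[O:1][C@H:8](C2CC2)[O:3]1`. The step drawn here, read from left to right, is a [4+2] cycloaddition of an alpha-oxoketene with a carbonyl compound to a 1,3-dioxin-4-one. Partner A is `[O:6]=[C:2]=[CH:5][C:9](=[O:3])C(F)(F)F`, which bears C2, O3, C5, O6 and C9, and partner B is `[O:1]=[CH:8]C1CC1`, which bears O1 and C8.

Start with the drawing. C2 is the central carbon of the ketene, bonded to O6 and C5. C9 bears the trifluoromethyl group and O3. C8 bears the cyclopropyl ring and O1. Two bonds must form, O3-C8 and C2-O1. C9-C5 rises to a double bond, O3-C9 drops to a single bond, C5-C2 drops to a single bond, and C8-O1 drops to a single bond. The product holds a six-membered ring. Three things have to be asked of this step: how high the barrier stands, how long the two forming bonds are at the transition state, and how far along that structure sits.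

The forecaster reasoned that C2 would be strongly electrophilic because the trifluoromethyl group on C9 would pull electron density away. It reasoned that the lone pairs of O1 would make it the natural nucleophile. It thought that O3 would be dulled as a nucleophile by the same trifluoromethyl group. The forecaster concluded that C2-O1 would form first and that O3-C8 would still be reaching across a long distance at the transition state. The forecaster argued that the electrophilicity of C2 should hold the barrier down and that the reorganisation of the aldehyde should push it up. In the forecaster's view the transition state would sit early, with the ring unlike its final form. The forecaster guessed one figure for the barrier and one distance for each forming bond.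

How high is the climb? Energies are given in electronic energy at ωB97M-V/def2-TZVP//B3LYP-D3(BJ)/def2-SVP in the gas phase, unless something else is named, and a barrier is counted from the complex of the two partners. The calculation arrives at a 6.0 kcal/mol barrier in electronic energy above the complex of the two partners at ωB97M-V/def2-TZVP//B3LYP-D3(BJ)/def2-SVP in the gas phase. The blind forecast of 12.0 kcal/mol for the barrier in electronic energy above the complex of the two partners at ωB97M-V/def2-TZVP//B3LYP-D3(BJ)/def2-SVP in the gas phase was 6.0 kcal/mol too high. Where does the path end? Next comes a reaction energy of -23.6 kcal/mol in electronic energy between the minima at the two ends of the path at ωB97M-V/def2-TZVP//B3LYP-D3(BJ)/def2-SVP in the gas phase.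

Now the geometry of the saddle point. The optimised structure has a C2-O1 distance of 2.04 Å at the transition state, beside a C2-O1 distance of 1.38 Å at the product end of the path. The blind forecast of 1.78 Å for C2-O1 at the transition state was 0.26 Å too short. For the other forming bond the same structure has an O3-C8 distance of 2.47 Å, beside an O3-C8 distance of 1.44 Å at the product end of the path. The blind forecast of 2.40 Å for O3-C8 at the transition state was 0.07 Å too short, which counts as a hit.

Distances leave a further question open: which way does charge run between the partners? By bond order is meant the Wiberg bond order in the IAO basis, by charge the IAO charge, at B3LYP-D3(BJ)/def2-SVP. Of the two frontier pairings, the gap from the HOMO of partner B to the LUMO of partner A at B3LYP-D3(BJ)/def2-SVP, 4.7 eV, is smaller than the gap from the HOMO of partner A to the LUMO of partner B at B3LYP-D3(BJ)/def2-SVP, 7.3 eV. In the computed structure, partner B has given up 0.16 e of charge at the transition state.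

And what moves at the top of the climb? That structure has a single imaginary frequency of 50i cm-1. Of the stretching of the two forming bonds in the imaginary mode, C2-O1 makes up 80%.

How much of each new bond exists there? The optimised geometry carries C2-O1 with a bond order of 0.24 at the transition state and O3-C8 with a bond order of 0.05. C2-O1 stands at 23% of its change in bond order, and O3-C8 stands at 5% of its change in bond order. On average the two forming bonds stand at 14% of their change in bond order. The blind forecast that the transition state would be early holds: the transition state is early.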